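`CC(=O)OC[C@@H:2](C)[c:9]1[n:5][o:8][c:7](=O)[o:4]1`

Making C2-N5 and breaking C2-C9, N5-O8 and C7-O4 carries the single reactant into the two products of `CC(=O)OC[C@@H:2](C)[c:9]1[n:5][o:8][c:7](=O)[o:4]1>>CC(=O)OC[C@@H:2](C)[N:5]=[C:9]=[O:4].O=[C:7]=[O:8]`. The reactant is a neutral five-membered heterocycle with three heteroatoms in its ring, one carbonyl oxygen outside the ring and one carbon side chain. Within that ring, C9 stands between N5 and O4, C7 stands between O8 and O4, and N5 and O8 are direct neighbours. C7 carries the carbonyl oxygen and C9 carries the side chain, and neither ring carbon bears a hydrogen. The side chain is attached through C2, a stereocentre that bears one hydrogen, a methyl group and a methylene group. The oxygen on that methylene group belongs to an acetate ester and lies two bonds from C2. One product is an open chain in which N5 now bears C2 and a double bond to C9, while C9-O4 rises to a double bond. The other product is carbon dioxide, built from C7, its carbonyl oxygen and O8, and in it O8-C7 rises to a double bond.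

A card (the numbers of one class's reactions, counted together) of this reaction's class rests on 49 reactions that we have computed ourselves; each is, as drawn, a loss of carbon dioxide from a dioxazolone to an isocyanate (the Lossen type); without exception they start from 3-methyl-1,4,2-dioxazol-5-one, or a 1,4,2-dioxazol-5-one whose position 3 is bound to a saturated CH group or a saturated carbon without hydrogen. Measured from the minimum at the reactant end of the path, every barrier here is an electronic energy at ωB97M-V/def2-TZVP//B3LYP-D3(BJ)/def2-SVP in the gas phase. The card's barriers: median 41.8 kcal/mol; eight in ten from 40.3 kcal/mol to 44.0 kcal/mol. The card's test on itself: each member is left out in turn and given the median of the others; the mean absolute error is 1.5 kcal/mol, and 80% of the estimates lie within two kcal/mol. The card's estimate for this reaction, made without it, comes to 41.8 kcal/mol. Computed, this reaction's barrier comes to 41.5 kcal/mol. Of the card's barriers eight in ten fill a range, and this one lies inside it. By 0.3 kcal/mol the estimate is too high: a miss smaller than the card's mean error, 1.5 kcal/mol. At the saddle point, the card has C2-N5 between 2.22 Å and 2.30 Å in eight of ten reactions and estimates 2.25 Å; calculated: 2.22 Å; the card has C2-C9 between 1.57 Å and 1.63 Å in eight of ten reactions and estimates 1.59 Å; calculated: 1.58 Å; the card has N5-O8 between 1.91 Å and 1.96 Å in eight of ten reactions and estimates 1.94 Å; calculated: 1.93 Å; the card has C7-O4 between 2.13 Å and 2.20 Å in eight of ten reactions and estimates 2.17 Å; calculated: 2.19 Å.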